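Notes to self, starting from the drawing: `C/[C:8]([CH3:6])=[CH:2]/[N-:3][N+:7]#[C:5]c1ccccc1>>C[C:8](=[CH2:6])/[CH:2]=[N:3]\[N:7]=[CH:5]\c1ccccc1`. On the left, C5 carries a phenyl ring and is triple-bonded to N7, which has the formal plus charge. N7 is joined to N3, which has the formal minus charge, and N3 is joined to C2, a carbon with one hydrogen. C2 is double-bonded to C8, and C8 carries two methyl groups. One of these is C6, with H6 on it. Walking along the chain from C6 gives C8, C2, N3, N7 and then C5, the carbon that holds H6 on the right. Comparing the two sides, H6-C6 breaks and H6-C5 forms. C6-C8 gains double-bond character, C8-C2 drops to a single bond, and C2-N3 rises to a double bond. N7-C5 is drawn triple on the left and double on the right. The right-hand structure has no formal charges.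

As drawn, from left to right, this step is a [1,6] shift of hydrogen from a methyl group, cis to the dipole on the far carbon of the vinyl group, to the nitrile carbon of an N-vinyl nitrile imine, giving an azine. This shift is one of two rival steps of this nitrile imine, and this record does not show it to beat the other, ring closure to a 4H-pyrazole.

Open questions for this saddle point: how high is it, how does that height depend on the level used for the energy, and where does the step end? One saddle point can carry several barrier numbers, all correct, and I want them kept apart. For these notes, energies are given in electronic energy at ωB97M-V/def2-TZVP//B3LYP-D3(BJ)/def2-SVP in the gas phase and a barrier is counted from the reactant at its lowest located minimum, unless something else is named. Moving H6 from C6 to C5 costs a 22.1 kcal/mol barrier at ωB97M-V/def2-TZVP//B3LYP-D3(BJ)/def2-SVP in the gas phase, in electronic energy, above the reactant at its lowest located minimum.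

What happens when the structures stay put and the energy alone is recomputed at other levels? One set of structures, the saddle point and the minima on both sides as optimised at B3LYP-D3(BJ)/def2-SVP, gives a barrier in electronic energy above the reactant at its lowest located minimum in the gas phase of 21.4 kcal/mol at B3LYP-D3(BJ)/def2-SVP, 20.4 kcal/mol at B3LYP-D3(BJ)/6-31G(d), 20.8 kcal/mol at PBE0-D3(BJ)/def2-SVP, 22.7 kcal/mol at ωB97X-D/def2-TZVP and 22.1 kcal/mol at ωB97M-V/def2-TZVP. Three shifts against the level that made the geometries go in my notes. For the first, going from B3LYP-D3(BJ)/def2-SVP to B3LYP-D3(BJ)/6-31G(d)//B3LYP-D3(BJ)/def2-SVP, in electronic energy in the gas phase, moves the barrier, counted from the reactant at its lowest located minimum, by 1.0 kcal/mol: the two values count as about the same. For the second, going from B3LYP-D3(BJ)/def2-SVP to PBE0-D3(BJ)/def2-SVP//B3LYP-D3(BJ)/def2-SVP, in electronic energy in the gas phase, moves the barrier, counted from the reactant at its lowest located minimum, by 0.6 kcal/mol: the two values count as about the same. For the third, going from B3LYP-D3(BJ)/def2-SVP to ωB97X-D/def2-TZVP//B3LYP-D3(BJ)/def2-SVP, in electronic energy in the gas phase, raises the barrier, counted from the reactant at its lowest located minimum, by 1.3 kcal/mol.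

Now the end of the path, the azine on the right. The step has a reaction energy of -23.5 kcal/mol at B3LYP-D3(BJ)/def2-SVP in the gas phase, in electronic energy, between the minima at the two ends of the path. It also shows a reaction energy of -30.0 kcal/mol at ωB97M-V/def2-TZVP//B3LYP-D3(BJ)/def2-SVP in the gas phase, in electronic energy, between the minima at the two ends of the path.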